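If I take one saddle point to other levels of theory, how much does its barrier change?

Good question, and we can take it slowly, starting with the drawing: `C/[N+:5]([O-:2])=[CH:7]/c1cccc(Cl)c1.C[C:1]#[C:9]CC#N>>C[N:5]1[O:2][C:9](CC#N)=[C:1](C)[C@@H:7]1c1cccc(Cl)c1`. In the first molecule, C7 carries a chlorine-bearing benzene ring and a hydrogen. N5 carries a methyl group and the positive charge, and O2 carries the negative charge. In the second molecule, C1 carries a methyl group and C9 carries a cyanomethyl group. The two new bonds are C7-C1 and O2-C9. In the product they close a five-membered ring made of N5, O2, C9, C1 and C7. C7-N5 drops to a single bond, and C1-C9 is drawn as a double bond in the product.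

The step drawn here, read from left to right, is a 1,3-dipolar cycloaddition of a nitrone to an alkyne.

The saddle point and the minima on both sides were optimised at B3LYP-D3(BJ)/def2-SVP, and at that saddle point the reacting atoms form a ring of five atoms. Every other level here is a single point on those geometries. So what does each other level do to the barrier, and how high is the barrier at each one? And what happens to the energy of the whole step?

What follows is electronic energy at B3LYP-D3(BJ)/def2-SVP in the gas phase, with each barrier counted from the separated molecules, wherever nothing else is named.

Take the levels one by one, beginning with the two that share a basis set. From B3LYP-D3(BJ)/def2-SVP to B3LYP/6-31G(d)//B3LYP-D3(BJ)/def2-SVP the barrier, counted from the separated molecules, rises by 9.7 kcal/mol; both barriers are in electronic energy in the gas phase. With the second of that pair, from B3LYP-D3(BJ)/def2-SVP to B3LYP-D3(BJ)/6-31G(d)//B3LYP-D3(BJ)/def2-SVP the barrier, counted from the separated molecules, moves by 0.8 kcal/mol: the two values count as about the same; both barriers are in electronic energy in the gas phase. Next comes a change of basis set alone: from B3LYP-D3(BJ)/def2-SVP to B3LYP-D3(BJ)/def2-TZVP//B3LYP-D3(BJ)/def2-SVP the barrier, counted from the separated molecules, rises by 5.3 kcal/mol; both barriers are in electronic energy in the gas phase. The final level in our series has another functional and another basis set: from B3LYP-D3(BJ)/def2-SVP to M06-2X/6-311+G(d,p)//B3LYP-D3(BJ)/def2-SVP the barrier, counted from the separated molecules, rises by 4.3 kcal/mol; both barriers are in electronic energy in the gas phase.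

Now we can turn to the barriers themselves, in the same order of levels. With the saddle point and the minima on both sides kept as optimised at B3LYP-D3(BJ)/def2-SVP, the barrier in electronic energy above the separated molecules in the gas phase comes to 9.9 kcal/mol at B3LYP-D3(BJ)/def2-SVP, 19.6 kcal/mol at B3LYP/6-31G(d), 9.1 kcal/mol at B3LYP-D3(BJ)/6-31G(d), 15.2 kcal/mol at B3LYP-D3(BJ)/def2-TZVP and 14.2 kcal/mol at M06-2X/6-311+G(d,p).

That leaves the whole step. The calculation gives a reaction energy of -44.5 kcal/mol between the separate, relaxed molecules of the two sides, in electronic energy at B3LYP-D3(BJ)/def2-SVP in the gas phase. Beside it stand a reaction energy of -37.1 kcal/mol between the separate, relaxed molecules of the two sides, in electronic energy at B3LYP/6-31G(d)//B3LYP-D3(BJ)/def2-SVP in the gas phase and a reaction energy of -45.9 kcal/mol between the separate, relaxed molecules of the two sides, in electronic energy at B3LYP-D3(BJ)/6-31G(d)//B3LYP-D3(BJ)/def2-SVP in the gas phase. Then come a reaction energy of -37.5 kcal/mol between the separate, relaxed molecules of the two sides, in electronic energy at B3LYP-D3(BJ)/def2-TZVP//B3LYP-D3(BJ)/def2-SVP in the gas phase and a reaction energy of -45.4 kcal/mol between the separate, relaxed molecules of the two sides, in electronic energy at M06-2X/6-311+G(d,p)//B3LYP-D3(BJ)/def2-SVP in the gas phase.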